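Notes to self, starting at the reactant end of the path, with every bond still as drawn. The reactant is `C[N:6](C)[C@@H:2](C)[CH2:9][O:1]N` and the product is `C[N:6](C)[CH2:9][C@@H:2](C)[O:1]N`. In the reactant, C2 is the stereocentre: it carries a methyl group, the dimethylamino nitrogen N6 and the methylene carbon C9. C9 in turn holds O1, and O1 carries the terminal amino group. In the product the two heteroatoms have swapped carbons: N6 sits on C9, and O1 sits on C2.

Bookkeeping from the drawings: C9-N6 forms, C2-O1 forms, C9-O1 breaks, C2-N6 breaks. That is two bonds made and two bonds broken. The backbone link between C2 and C9 stays as drawn on both sides. The four reacting atoms C2, C9, O1 and N6 form a ring of four atoms at the transition state.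

Questions to carry along the path. Where in the stretch of bond change does the transition state lie? Do the four bonds change together or one after the other? How high is the barrier?

Two conventions, so the numbers can be read later. On bonding, by bond order is meant the Wiberg bond order in the IAO basis. On energetics, energies are given in electronic energy at B3LYP-D3(BJ)/def2-SVP in the gas phase, unless something else is named, and a barrier is counted from the minimum at the reactant end of the path.

Now walk the path. At the next stop, look at C9, the carbon that has both heteroatoms to deal with, and compare its two contacts with the two at C2. In the calculation, 26% into the stretch of the path in which the bonds change, the electronic energy at B3LYP-D3(BJ)/def2-SVP in the gas phase stands at 65.9 kcal/mol above the minimum at the reactant end of the path; C9-N6 is 1.87 Å long (bond order 0.36), C2-O1 is 2.49 Å long (0.02), C9-O1 is 1.98 Å long (0.50), C2-N6 is 1.58 Å long (0.84).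

What to look at next: the C2 side. Check how N6 is held between its old carbon and its new one, and how close O1 has come to C2. Also check where the energy stands. 50% into that stretch the energy stands at 77.5 kcal/mol; C9-N6 is 1.61 Å long (bond order 0.77), C2-O1 is 2.34 Å long (0.21), C9-O1 is 2.25 Å long (0.11), C2-N6 is 1.78 Å long (0.52).

Where does the saddle point sit relative to these two stops? According to the computed path, the transition state comes at 44% of the stretch of the path in which the bonds change. By the progress of the bonds, judged by how far the bond changes have come, the transition state is central.

Is there a sequence among the bonds? For the two bonds of O1, along the path C2-O1 lags behind C9-O1. For the two bonds that are made, along the path C9-N6 changes before C2-O1. And the two breaking bonds? Along the path C9-O1 changes before C2-N6. On the overall shape, along the path the bonds change in one stage.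

Which bond has come along how far at the saddle point itself? For the pair at C9, C9-O1 is further along than C9-N6 at the transition state. For the pair at C2, at the transition state, C2-N6 is further along than C2-O1.

That leaves the height of the climb. The path's own top corresponds to a barrier in electronic energy above the minimum at the reactant end of the path at B3LYP-D3(BJ)/def2-SVP in the gas phase that comes to 79.3 kcal/mol. A single-point check on the same geometries yields a barrier in electronic energy above the minimum at the reactant end of the path at ωB97M-V/def2-TZVP//B3LYP-D3(BJ)/def2-SVP in the gas phase that comes to 79.9 kcal/mol.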